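Given the step `C[C@:2]1(c2ccc(C#N)cc2)[CH:9]=[CH:5][CH2:6][S:4]1(=O)=O>>C/[C:2](c1ccc(C#N)cc1)=[CH:9]/[CH:5]=[CH2:6].O=[S:4]=O`, how high is its barrier, how long are its two breaking bonds at the transition state, and where on the path does that transition state lie?

The forecaster could see the structures, the bonds that change, the level of theory and the medium, and it could see no number of the calculation.

The step drawn here, read from left to right, is a cheletropic loss of sulfur dioxide from a 3-sulfolene to a diene.

The drawn reactant, `C[C@:2]1(c2ccc(C#N)cc2)[CH:9]=[CH:5][CH2:6][S:4]1(=O)=O`, is a five-membered ring of four carbons and one sulfur. Going round the ring one meets S4, C2, C9, C5 and C6, and then S4 again. S4 carries two doubly bonded oxygens, and C9 and C5 share the one double bond of the ring. C2 is a quaternary carbon: besides its bonds to S4 and C9 it bears a methyl group and a para-cyanophenyl group. C6 is a plain methylene bonded to S4 and C5. Two bonds break, C2-S4 and C6-S4, so S4 leaves the ring with both its oxygens as `O=S=O`. The four remaining carbons make up the chain of the diene: C2-C9 rises to a double bond, C5-C6 rises to a double bond and C9-C5 drops to a single bond. The product `[CH2:6]=[CH:5]/[CH:9]=[C:2](/C)c1ccc(C#N)cc1` keeps the methyl group and the aryl group on C2, and C6 becomes its terminal methylene. The cyano group stands at the para position of the aryl ring, and no bond to it changes in the step.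

From these structures the forecaster reasoned that the barrier would come from stretching the two carbon-sulfur bonds a long way before the conjugation of the growing diene paid anything back. The forecaster argued that the aryl group on C2 should ease the climb by stabilizing the partly broken bond. It reasoned that positive or radical character at C2 would spread into the aryl ring as C2-S4 lengthened and would be relieved by the methyl group. The forecaster inferred that the two breaking bonds would be unequal. It expected C2-S4 to have stretched further than C6-S4 at the transition state. The forecaster concluded that both bonds would be substantially but incompletely broken at that point, and that the diene would be only partly formed. The forecaster judged that such a transition state would be central along the path. From all this the forecaster inferred one figure for the barrier in enthalpy and one length for each of the two bonds.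

The calculation now answers the three parts of the question in turn, beginning with the height of the climb. As a convention, what follows is enthalpy at ωB97M-V/def2-TZVP on geometries from B3LYP-D3(BJ)/def2-SVP in the gas phase wherever nothing else is named, with each barrier counted from the minimum at the reactant end of the path. For this ring the calculation arrives at a barrier in enthalpy above the minimum at the reactant end of the path at ωB97M-V/def2-TZVP//B3LYP-D3(BJ)/def2-SVP in the gas phase that comes to 30.4 kcal/mol. The blind forecast of 31.0 kcal/mol for the barrier in enthalpy above the minimum at the reactant end of the path at ωB97M-V/def2-TZVP//B3LYP-D3(BJ)/def2-SVP in the gas phase came out 0.6 kcal/mol too high, which counts as a hit. The overall balance of the step is a reaction energy in enthalpy between the minima at the two ends of the path at ωB97M-V/def2-TZVP//B3LYP-D3(BJ)/def2-SVP in the gas phase that comes to 9.3 kcal/mol.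

The second part concerns the two carbon-sulfur bonds, taken one at a time. The bond to the carbon bearing the aryl group starts from C2-S4 at 1.91 Å at the reactant end of the path and reaches C2-S4 at 2.47 Å at the transition state. The forecast of 2.55 Å for C2-S4 came out 0.08 Å too long, which counts as a hit. The bond to the methylene end starts from C6-S4 at 1.84 Å at the reactant end of the path and reaches C6-S4 at 2.25 Å at the transition state. The forecast of 2.25 Å for C6-S4 came out exactly right, which counts as a hit.

The third part turns to the bonding at the saddle point, and here by bond order is meant the Wiberg bond order in the IAO basis, by charge the IAO charge, at B3LYP-D3(BJ)/def2-SVP. The bond order of C2-S4 at the transition state, 0.25, is smaller than that of C6-S4, 0.37. The carbon chain comes next. It shows a bond order of 1.33 for C2-C9 at the transition state, a bond order of 1.35 for C5-C6 and a bond order of 1.52 for C9-C5. Charges can be followed along the same stretch of the path. The sulfur runs from S4 with a charge of 1.87 e at the reactant end of the path to S4 with a charge of 1.48 e at the transition state. The methylene carbon runs from C6 with a charge of -0.44 e at the reactant end of the path to C6 with a charge of -0.34 e at the transition state. C2-S4 has covered 65% of the way to its product bond order, and C6-S4 has covered 50% of the way to its product bond order. The two breaking bonds have made 58% of their change in bond order on average. The balance between them is a synchronicity of 0.87 at the transition state. Along the path the bonds change in one stage. On the place of the saddle point along the path, the blind forecast that the transition state would be central holds: this is a central transition state.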